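Which bonds change in this ring closure, and what can I carry from its barrier to a further step of its kind?

Take the step as drawn: `C[C:4]#[N+:2][N-:8][CH:5]=[O:3]>>C[c:4]1[n:2][n:8][cH:5][o:3]1`.

As drawn, from left to right, this step is a ring closure of an N-acyl nitrile imine to a 1,3,4-oxadiazole.

A methyl group sits on C4, the carbon at the end of the triple bond to N2. The formyl group sits on N8, with one hydrogen on its carbon C5 and a double bond from C5 to O3. N2 carries a positive formal charge and N8 a negative one in the open molecule; the product carries no formal charges. The new bond is C4-O3, which closes a five-membered ring of C4, N2, N8, C5 and O3. C4-N2 is a triple bond in the open molecule and a double bond in the ring. N8-C5 rises to a double bond. C5-O3 drops to a single bond.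

Barriers are heights above the reactant at its lowest located minimum; one level serves throughout, B3LYP-D3(BJ)/def2-SVP, and the energies are electronic; nothing was optimised in a solvent model: the gas-phase geometries are kept, and the energy in such a model is computed on them as they are.

For this step a barrier of 7.0 kcal/mol in the gas phase stands beside one of 7.6 kcal/mol in a conductor-like polarizable continuum model of toluene; the shift with the change of medium is +0.6 kcal/mol.

Among the steps counted for the class, 134 in all, the median shift of the barrier is +0.8 kcal/mol; eight of ten lie between +0.3 kcal/mol and +1.0 kcal/mol; this step belongs to those counted and lies within that span.

For a further step that belongs to this class, the class's rule gives that step's barrier in the conductor-like model of toluene as the one in the gas phase plus 0.8 kcal/mol; the margin that goes with the estimate is 0.5 kcal/mol (so far does the span reach from its median); the margin takes up the spread of the shift: how near a continuum model comes to a real solvent is another matter; with 0.5 kcal/mol of margin on 0.8 kcal/mol, eight cases of ten share the sign of the shift, while its size runs from +0.3 kcal/mol to +1.0 kcal/mol.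

With this step's own numbers the rule reads 7.0 kcal/mol plus 0.8 kcal/mol, or 7.8 kcal/mol; in the conductor-like model of toluene the calculation finds 7.6 kcal/mol; the gap, 0.2 kcal/mol, lies inside the margin; the barrier in the gas phase, left as it is, lies 0.6 kcal/mol from the value computed in the conductor-like model of toluene.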